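`O=C(C(F)(F)F)[C:9](CCC/[CH:1]=[CH:3]/[CH:2]=[CH2:7])=[CH2:6]`

The forecaster thought at once of the trifluoromethyl ketone on C9. What exactly is on the page? The step as drawn is `O=C(C(F)(F)F)[C:9](CCC/[CH:1]=[CH:3]/[CH:2]=[CH2:7])=[CH2:6]>>O=C(C(F)(F)F)[C@:9]12CCC[C@H:1]1[CH:3]=[CH:2][CH2:7][CH2:6]2`. The step drawn here, read from left to right, is an intramolecular Diels-Alder reaction.

Two bonds form, C7-C6 and C1-C9. C7-C2, C3-C1 and C6-C9 each drop to a single bond, and C2-C3 rises to a double bond. Three methylene groups link C1 to C9, so the closure of C1-C9 makes a five-membered ring, and the closure of C7-C6 makes a six-membered ring holding C1, C3, C2, C7, C6 and C9. The ketone stays on C9 in the product. The saddle point studied here has a cis ring fusion and an s-trans carbonyl group.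

What has to be known to judge this step? Three things: how high the climb is, how long the two forming bonds are at the saddle point, and where that point stands on the path.

The forecaster reasoned that the ketone would drain electron density mainly from C6, and that C6 would be the better acceptor end. It argued that C9 should approach C1 more reluctantly because it carries the carbonyl and ends fully substituted in the product. The forecaster expected the tether to help that approach, but it judged that this help would be too weak to reverse the ordering. So C7-C6 was expected to be considerably shorter than C1-C9 at the saddle point. The forecaster reasoned that the ketone and the tether should both make the climb cheaper than in a plain cycloaddition. It expected the cis ring fusion and the s-trans carbonyl group to add part of that cost back. The forecaster concluded that the transition state should be central, because the bonds would be only partly formed and the diene only partly flattened toward the product.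

Now the climb, and what its energies mean. The level is ωB97M-V/def2-TZVP//B3LYP-D3(BJ)/def2-SVP in the gas phase and the energies are given in electronic energy, unless something else is named; a barrier is counted from the reactant at its lowest located minimum. Does the medium change the climb? Going from the gas phase to the SMD (solvation model based on density) continuum model of acetonitrile at B3LYP-D3(BJ)/def2-SVP, in electronic energy, moves the barrier, counted from the reactant at its lowest located minimum, by 0.3 kcal/mol, which counts as about the same, and going from the gas phase to the SMD (solvation model based on density) continuum model of toluene at B3LYP-D3(BJ)/def2-SVP, in electronic energy, moves the barrier, counted from the reactant at its lowest located minimum, by 0.0 kcal/mol, which counts as about the same. How much hangs on the functional? Keeping the structures of the saddle point and of the minima on both sides as B3LYP-D3(BJ)/def2-SVP gave them, the barrier in electronic energy above the reactant at its lowest located minimum in the gas phase is 18.6 kcal/mol at B3LYP-D3(BJ)/def2-SVP, 18.4 kcal/mol at B3LYP-D3(BJ)/6-31G(d), 16.9 kcal/mol at PBE0-D3(BJ)/def2-SVP, 22.9 kcal/mol at ωB97X-D/def2-SVP and 24.1 kcal/mol at ωB97M-V/def2-TZVP. The blind forecast of 22.0 kcal/mol for the barrier in electronic energy above the reactant at its lowest located minimum at ωB97M-V/def2-TZVP//B3LYP-D3(BJ)/def2-SVP in the gas phase lies 2.1 kcal/mol under the calculated value. And what does the whole step release? The calculation places a reaction energy of -36.8 kcal/mol in electronic energy between the separate, relaxed molecules of the two sides at ωB97M-V/def2-TZVP//B3LYP-D3(BJ)/def2-SVP in the gas phase on it.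

Next comes the geometry of the saddle point itself. The optimised structure has a C7-C6 distance of 2.16 Å at the transition state. The forecast of 2.15 Å for C7-C6 is 0.01 Å shorter than the calculated value and counts as a hit. The second new bond comes in with a C1-C9 distance of 2.47 Å. The forecast of 2.45 Å for C1-C9 is 0.02 Å shorter than the calculated value and counts as a hit. Set side by side, C1-C9 at the transition state, 2.47 Å, is longer than C7-C6, 2.16 Å. For scale, the finished bonds stand at a C7-C6 distance of 1.54 Å at the product end of the path and a C1-C9 distance of 1.58 Å.

A distance is one measure, and the last question asks for another. One convention comes in here: the charges are IAO charges and the bond orders are of Wiberg's kind, in the IAO basis, at B3LYP-D3(BJ)/def2-SVP. How much of each new bond exists at the saddle point? The calculation has C7-C6 with a bond order of 0.40 at the transition state and C1-C9 with a bond order of 0.20. What of the bonds already drawn? The same structure has C2-C3 with a bond order of 1.35, C7-C2 with a bond order of 1.49 and C3-C1 with a bond order of 1.55. The bond between the alkene carbons shows C6-C9 with a bond order of 1.45.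

How far does that put each new bond along its way? C7-C6 has covered 40% of the way to its product bond order, and C1-C9 has covered 21% of the way to its product bond order. On average the two forming bonds stand at 31% of their change in bond order. The two bonds also yield a synchronicity of 0.69 at the transition state. The path has a single stage. The blind forecast that the transition state would be central does not hold: the transition state is early.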